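`CC(C)(C)[N+:6](=[CH2:4])[O-:8].Cl[C:7]#[CH:9]`

Notes to self on the nitrone plus chloroalkyne cycloaddition. The ring in which everything happens has five atoms: C4, N6 and O8 from `CC(C)(C)[N+:6](=[CH2:4])[O-:8]`, and C7 and C9 from `Cl[C:7]#[CH:9]`. Whole reaction, with labels: `CC(C)(C)[N+:6](=[CH2:4])[O-:8].Cl[C:7]#[CH:9]>>CC(C)(C)[N:6]1[CH2:4][CH:9]=[C:7](Cl)[O:8]1`.

Reading the drawings. In the nitrone, N6 carries the tert-butyl group and a formal positive charge, is double-bonded to the methylene carbon C4, and is single-bonded to O8, which carries the formal negative charge. In the alkyne, C7 bears the chlorine and C9 bears the hydrogen. In the product `CC(C)(C)[N:6]1[CH2:4][CH:9]=[C:7](Cl)[O:8]1` both formal charges are gone and the drawn ring has five members. C4-C9 forms and O8-C7 forms, so the oxygen ends up on the chlorine-bearing carbon and the methylene on the other alkyne carbon. C4-N6 drops to a single bond. The triple bond between C9 and C7 ends up drawn as a double bond. N6 and O8 are drawn with a single bond on both sides, so the drawings say nothing on that one.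

Questions to carry along the path. Where in the stretch of bond changes does the transition state lie? How high is it? How far have the two new bonds come there? Does the path have one stage or an intermediate stop?

Conventions, so I do not mix things up when I come back to this: barriers are counted from the complex of the two partners; unless something else is named they are given in electronic energy, in the gas phase, at B3LYP-D3(BJ)/def2-SVP; and bond orders are Wiberg bond orders in the IAO basis.

Shape of the path as computed: the path runs in one stage. That leaves one saddle point to locate, and the transition state comes at 37% of the stretch of the path in which the bonds change. By bond progress, judged by how far the bond changes have come, the transition state is early.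

What to look at in the molecule at that point: the two gaps across the five-atom ring, methylene carbon to alkyne carbon on one side, oxygen to chlorinated carbon on the other. The calculation finds that at 37% of the stretch of the path in which the bonds change the electronic energy at B3LYP-D3(BJ)/def2-SVP in the gas phase is 12.0 kcal/mol above the complex of the two partners, with C4-C9 at 2.24 Å (bond order 0.32), O8-C7 at 2.13 Å (0.29). On the comparison of the two new bonds, C4-C9 and O8-C7 are about equally far along at the transition state.

For the height, the geometry level has a 12.0 kcal/mol barrier in electronic energy above the complex of the two partners at B3LYP-D3(BJ)/def2-SVP in the gas phase. The single-point refinement on the same geometry comes out as a 14.9 kcal/mol barrier in electronic energy above the complex of the two partners at ωB97M-V/def2-TZVP//B3LYP-D3(BJ)/def2-SVP in the gas phase.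

Next thing to check is the far side of the saddle point. Same two distances, same two bond orders, and the sign of the energy against the complex. Picking a point on the product side, at 74% of the stretch of the path in which the bonds change the electronic energy at B3LYP-D3(BJ)/def2-SVP in the gas phase is 11.7 kcal/mol below the complex of the two partners, with C4-C9 at 1.79 Å (bond order 0.82), O8-C7 at 1.73 Å (0.73).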